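Notes to self, starting from the drawing: `C1CC1[CH2:7][OH:5].C[C:6](CF)=[O:9]>>C1CC1[CH:7]=[O:5].C[C@@H:6](CF)[OH:9]`. The alcohol `[OH:5][CH2:7]C1CC1` has a ring of three carbons. That ring hangs on C7, and C7 also carries O5 and H7, while H5 sits on O5. Both hydrogens that leave are on this partner: H7 on the carbon next to the ring, H5 on the oxygen. In `C[C:6](=[O:9])CF` the carbonyl carbon C6 carries a methyl group and a fluoromethyl group, and O9 is double-bonded to it. As drawn, from left to right, this step is an uncatalysed transfer of two hydrogens from an alcohol to a carbonyl group.

Across the arrow, H7 moves from C7 to C6 and H5 moves from O5 to O9. So H7-C6 and H5-O9 form, while H7-C7 and O5-H5 break. C7-O5 rises to a double bond, which gives `[O:5]=[CH:7]C1CC1`, and C6-O9 drops to a single bond, which gives `C[C@H:6]([OH:9])CF`. In `C[C@H:6]([OH:9])CF` C6 holds four different groups: methyl, fluoromethyl, the former H7 and the oxygen O9 with the former H5 on it, and the drawing fixes one configuration there. Along the path the bonds change in one stage.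

One convention for these notes: unless the sentence names something else, read every energy as electronic energy at B3LYP-D3(BJ)/def2-SVP in the gas phase and every barrier as measured from the complex of the two partners. Same for bonds: the bond orders are of Wiberg's kind, in the IAO basis.

Watch H7-C6 and H5-O9 along the way: the point at 1% of the stretch of the path in which the bonds change has an electronic energy at B3LYP-D3(BJ)/def2-SVP in the gas phase of 12.9 kcal/mol above the complex of the two partners, with 1.88 Å for H7-C6 (bond order 0.05), 1.66 Å for H5-O9 (0.10), 1.11 Å for H7-C7 (0.88), 0.98 Å for O5-H5 (0.77). With H7 moving between C7 and C6 and H5 moving between O5 and O9, where does the transition state lie? 49% of the stretch of the path in which the bonds change lies before the transition state. How far have H7-C6, H5-O9, H7-C7 and O5-H5 come at that point? At the transition state, H7-C6, H5-O9, H7-C7 and O5-H5 are about equally far along. Judged by how far the bond changes have come at the transition state, 49% on average (under 40% early, over 60% late), the transition state is central; the per cent of the stretch says where it lies on the way, which is another measure. How high is the transition state that H7 and H5 have to pass? The climb comes out as a 29.5 kcal/mol barrier above the complex of the two partners, in electronic energy at B3LYP-D3(BJ)/def2-SVP in the gas phase. Beside it stands a 34.5 kcal/mol barrier above the complex of the two partners, in electronic energy at ωB97M-V/def2-TZVP//B3LYP-D3(BJ)/def2-SVP in the gas phase.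

Now H7-C7 and O5-H5 are the bonds to read: the point at 99% of the stretch of the path in which the bonds change has an electronic energy at B3LYP-D3(BJ)/def2-SVP in the gas phase of 10.9 kcal/mol above the complex of the two partners, with 1.10 Å for H7-C6 (bond order 0.85), 0.98 Å for H5-O9 (0.77), 1.79 Å for H7-C7 (0.07), 1.68 Å for O5-H5 (0.10). Mind that the point at 99% of that stretch is not the path's end: its energy stands 13.8 kcal/mol above the minimum at the product end of the path. The whole step comes out with a -2.9 kcal/mol reaction energy between the minima at the two ends of the path, in electronic energy at B3LYP-D3(BJ)/def2-SVP in the gas phase.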